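What did the forecaster have to go on? It had the two drawn structures, `C[C-:1]=[N+:3]=[N:6][OH:9]` and `C/[CH:1]=[N:3]/[N:6]=[O:9]`, the list of bonds that change, the level and the medium. It had no geometry, no energy and no charge from any calculation. The drawing tells this much: H9 sits on O9 at one end of the chain, C1 carries a formal negative charge at the other end, and N3, with a formal positive charge, and N6 lie between them. O9-H9 breaks and C1-H9 forms, and the product is drawn without formal charges.

How did the reasoning go from there? The forecaster reasoned that removing the charge separation should release a good deal of energy. It reasoned that the cost would come from geometry, since the chain from C1 over N3 to N6 was thought to be close to linear and would have to bend to bring H9 within reach of C1. The forecaster pictured a bent hydrogen transfer across the backbone, which should add to the barrier. Against that, the forecaster argued that the driving force and the basicity of the carbanion should keep the barrier moderate. From the expected release of energy the forecaster concluded that the transition state should look like the reactant. The bond from H9 to oxygen would then be stretched only slightly, and the forecaster thought that the new bond to carbon would still be long.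

Where is H9 at the saddle point? That needs the lengths, each set beside its reference. In the optimised structures the breaking bond appears with O9-H9 measuring 0.98 Å at the reactant end of the path and with O9-H9 measuring 1.13 Å at the transition state. On this distance, the forecast of 1.18 Å for O9-H9 came out 0.05 Å too long, which counts as a hit. What of the other side of the hydrogen? The forming bond has C1-H9 measuring 1.60 Å, against C1-H9 measuring 1.11 Å at the product end of the path. The blind forecast of 1.45 Å for C1-H9 at the transition state came out 0.15 Å too short, which counts as a hit.

Lengths alone do not say how much of the bonding has changed, and for that a definition is needed: by bond order is meant the Wiberg bond order in the IAO basis, by charge the IAO charge, at B3LYP-D3(BJ)/def2-SVP. Counted this way, C1-H9 stands at 35% of its change in bond order at the transition state, and O9-H9 stands at 34% of its change in bond order. The calculation adds that along the path the bonds change in one stage. As to where the saddle point lies on the path, the blind forecast that the transition state would be early holds: the transition state is early.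

What remains is the height, and a height means nothing until its convention is fixed: barriers are counted from the minimum at the reactant end of the path; unless something else is named they are given in electronic energy, in the gas phase, at ωB97M-V/def2-TZVP//B3LYP-D3(BJ)/def2-SVP. The release of energy over the whole step enters as a reaction energy in electronic energy between the minima at the two ends of the path at ωB97M-V/def2-TZVP//B3LYP-D3(BJ)/def2-SVP in the gas phase that comes to -33.2 kcal/mol. How high is the climb? The computed saddle point stands at a barrier of 19.2 kcal/mol in electronic energy above the minimum at the reactant end of the path at ωB97M-V/def2-TZVP//B3LYP-D3(BJ)/def2-SVP in the gas phase. Concerning that height, the blind forecast of 17.0 kcal/mol for the barrier in electronic energy above the minimum at the reactant end of the path at ωB97M-V/def2-TZVP//B3LYP-D3(BJ)/def2-SVP in the gas phase came out 2.2 kcal/mol too low.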